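Let us put the step on the board, `FC(F)(F)[C:4]([C:2]1=[C:3]([CH3:7])CCCC1)=[O:1]>>FC(F)(F)/[C:4](=[C:2]1\CCCC[C:3]1=[CH2:7])[OH:1]`, and look at it with only the drawing in hand. The forecaster thought of it as the thermal conversion of a conjugated enone into its linearly conjugated dienol.

The step drawn here, read from left to right, is a [1,5] sigmatropic shift of hydrogen from a methyl group, cis to the carbonyl group, to the oxygen of an enone or enal, giving a dienol.

We can read the rest off the structures. C7 is the methyl carbon on C3, C3 is double-bonded to C2, and C2 carries C4, the carbonyl carbon that also bears the trifluoromethyl group. H7-C7 breaks and H7-O1 forms. Along the chain, C3-C2 drops to a single bond and C7-C3 rises to a double bond. Likewise C4-O1 drops to a single bond and C2-C4 rises to a double bond.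

How high should this climb be? The forecaster reasoned that the hydrogen had to bridge the two ends of a delocalized array. It argued that the methyl hydrogens would have to rotate into the plane of the pi system. It mistakenly took the ring to hold the enone roughly coplanar, and expected that to help, but the carbonyl group lies outside the ring and can twist about C2-C4. The forecaster thought the trifluoromethyl group would make the oxygen a somewhat poorer hydrogen acceptor. Even so, the oxygen should be a better acceptor than a carbon end, so the barrier should sit below that of a shift between two carbon ends. The forecaster inferred one definite figure from these points.

And the shape at the top? One would expect the hydrogen to be shared between the two ends. The forecaster reasoned that the step would cost energy and that an oxygen-hydrogen bond would be shorter than a carbon-hydrogen bond. It concluded that the stretched bond to C7 should be the longer of the two. The forecaster judged that the transition state would be central.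

Now to the calculation. Unless the sentence names something else, read every energy as electronic energy at ωB97M-V/def2-TZVP on geometries from B3LYP-D3(BJ)/def2-SVP in the gas phase and every barrier as measured from the reactant at its lowest located minimum. For the climb, the calculation gives a barrier of 31.1 kcal/mol in electronic energy above the reactant at its lowest located minimum at ωB97M-V/def2-TZVP//B3LYP-D3(BJ)/def2-SVP in the gas phase. The blind forecast of 34.0 kcal/mol for the barrier in electronic energy above the reactant at its lowest located minimum at ωB97M-V/def2-TZVP//B3LYP-D3(BJ)/def2-SVP in the gas phase came out 2.9 kcal/mol too high. Next on the board goes a reaction energy that comes to 9.3 kcal/mol in electronic energy between the reactant and the product, each at its lowest located minimum at ωB97M-V/def2-TZVP//B3LYP-D3(BJ)/def2-SVP in the gas phase.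

We turn to the geometry, where the saddle point has a single imaginary frequency of 1733i cm-1. On the carbon side we start with H7-C7 measuring 1.10 Å at the reactant end of the path. The optimised structure has H7-C7 measuring 1.40 Å at the transition state. The forecast of 1.40 Å for H7-C7 came out exactly right, which counts as a hit. On the oxygen side, the same structure has H7-O1 measuring 1.22 Å. The forecast of 1.25 Å for H7-O1 came out 0.03 Å too long, which counts as a hit. The finished bond shows H7-O1 measuring 0.97 Å at the product end of the path.

Let us fix our yardstick for the electrons: the bond orders are of Wiberg's kind, in the IAO basis and the charges are IAO charges, at B3LYP-D3(BJ)/def2-SVP. The travelling hydrogen carries a charge of 0.16 e on H7 at the reactant end of the path, and the saddle point gives a charge of 0.27 e on H7 at the transition state. The two ends of its journey read a charge of -0.39 e on C7 at the reactant end of the path and a charge of -0.39 e on O1 in one column of the board. The other column has a charge of -0.45 e on C7 at the transition state and a charge of -0.41 e on O1.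

Around the ring of reacting atoms we write down H7-O1 with a bond order of 0.43 and H7-C7 with a bond order of 0.42. The chain adds C7-C3 with a bond order of 1.39 and C2-C4 with a bond order of 1.40. Its other two links have C3-C2 with a bond order of 1.32 and C4-O1 with a bond order of 1.39.

How far has each bond come? H7-O1 has covered 53% of the way to its product bond order. H7-C7 has covered 57% of the way to its product bond order. The two forming and breaking bonds have made 55% of their change in bond order on average. H7-C7 and H7-O1 are about equally far along at the transition state. In the motion itself, of the stretching of the two forming and breaking bonds in the imaginary mode, H7-O1 makes up 54%. Along the path the bonds change in one stage.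

That leaves the place of the saddle point on the path. The blind forecast that the transition state would be central holds: the transition state is central.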